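The problem as it is set concerns the fragmentation `C=[C:2]([OH:7])[N:1](N)[C:5](C)=O>>C[C:5](=O)[OH:7].C=[C:2]=[N:1]N`, in which one molecule, `C=C(O)N(N)C(C)=O`, gives two, `CC(=O)O` and `C=C=NN`. How high is the barrier, and where does the transition state stand between the two sides? On the convention of the answer: the level is B3LYP-D3/TZVP in the gas phase and the energies are given in electronic energy, unless something else is named; a barrier is counted from the reactant as the data set optimised it on its own. The energies are the RGD1 data set's own, at B3LYP-D3/TZVP; the set assigned the saddle point to this reaction with a trained classifier and reports no path followed from it at a DFT level; bond orders and charges are ours, at B3LYP-D3(BJ)/def2-SVP on the data set's geometries.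

The solution begins with the drawn structures. In the reactant, N1 carries three groups: an amino nitrogen, the acetyl carbon C5, and the vinylic carbon C2, which itself bears the hydroxyl oxygen O7 and a terminal methylene group. In the products, O7 is the hydroxyl oxygen of the acid and is attached to C5, while C2 and N1 remain joined in the cumulated fragment. Three bonds therefore form or break as drawn. C5-O7 forms. N1-C5 breaks. C2-O7 breaks. N1-C2, single in the reactant, rises to a double bond in the product. The four labelled atoms N1, C2, O7 and C5 make up a ring of four atoms at the saddle point, and the hydroxyl group changes its carbon with its hydrogen still on it.

The questions for a solver are what such a four-centre exchange costs and how the oxygen is placed between its two carbons. The forecaster reasoned that a four-membered arrangement of this kind would align its orbitals poorly. It thought that conjugation in the amide bond and in the enol carbon-oxygen bond would have to be given up. The forecaster argued that an electrophilic acyl carbon and a nucleophilic hydroxyl oxygen should ease the exchange, and that the neighbouring hydrazine nitrogen would help by pushing electron density into the new cumulene. On geometry, the forecaster expected O7 to lie somewhat closer to C5 than to C2, since it thought that addition to the acyl carbon would run ahead of rupture at the enol carbon.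

For the cost, the calculation gives a barrier of 71.5 kcal/mol in electronic energy at B3LYP-D3/TZVP in the gas phase (above the reactant as the data set optimised it on its own). On this quantity, the blind forecast of 42.0 kcal/mol for the barrier in electronic energy at B3LYP-D3/TZVP in the gas phase (above the reactant as the data set optimised it on its own) came out 29.5 kcal/mol too low. The two sides are separated by a reaction energy of 28.2 kcal/mol in electronic energy at B3LYP-D3/TZVP in the gas phase (between the molecules of the two sides, each as the data set optimised it on its own). For the back reaction of acid and cumulene the calculation gives a reverse barrier of 43.4 kcal/mol in electronic energy at B3LYP-D3/TZVP in the gas phase (above the separate products, each as the data set optimised it on its own).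

For the geometry of the ring, the calculation places 1.68 Å for C5-O7 and 1.78 Å for N1-C5 and 1.93 Å for C2-O7 at the transition state. On the new bond to oxygen, the forecast of 1.70 Å for C5-O7 came out 0.02 Å too long, which counts as a hit. On the old one, the forecast of 1.95 Å for C2-O7 came out 0.02 Å too long, which counts as a hit.

How far each bond has come is a matter of bond orders, for which the charges are IAO charges and the bond orders are of Wiberg's kind, in the IAO basis, at B3LYP-D3(BJ)/def2-SVP on the data set's geometries. The saddle point has C5-O7 with a bond order of 0.57 at the transition state and N1-C5 with a bond order of 0.51. The remaining ring bonds appear as C2-O7 with a bond order of 0.36 and N1-C2 with a bond order of 1.53. Expressed as shares of the whole change, C5-O7 has made 53% of its change in bond order, and N1-C5 has made 54% of its change in bond order. For the two bonds at the acyl carbon, at the transition state, N1-C5 and C5-O7 are about equally far along. For the bond at the enol carbon, C2-O7 has made 66% of its change in bond order at the transition state. By this measure, the forecaster's guess that addition to the acyl carbon would run ahead of rupture at the enol carbon did not hold. Averaged over the ring, the three forming and breaking bonds have made 58% of their change in bond order on average, and the calculation gives a synchronicity of 0.93 at the transition state. On the position of the saddle point, this is a central transition state.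

In short: a barrier of 71.5 kcal/mol in electronic energy at B3LYP-D3/TZVP in the gas phase (above the reactant as the data set optimised it on its own); a central transition state.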